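In the azide `C[N:1]=[N+:7]=[N-:6]`, a methyl group sits on N1, N7 stands in the middle of the nitrogen chain and N6 is the terminal nitrogen. As drawn, N7 carries the formal positive charge and N6 the formal negative one. In the ring alkene `COC(=O)O[C:4]1=[CH:5]CCCC1`, the double bond C4-C5 lies in a six-membered ring. C4 bears the methoxycarbonyloxy group through an oxygen atom, and C5 bears one hydrogen.

The azide can add across this double bond in two orientations. One is the methoxycarbonyloxy-bearing carbon at substituted nitrogen path, in short the substituted-nitrogen path: `C[N:1]=[N+:7]=[N-:6].COC(=O)O[C:4]1=[CH:5]CCCC1>>COC(=O)O[C@:4]12CCCC[C@H:5]1[N:6]=[N:7][N:1]2C`. There N1-C4 and N6-C5 form. The other is the methoxycarbonyloxy-bearing carbon at terminal nitrogen path, in short the terminal-nitrogen path: `C[N:1]=[N+:7]=[N-:6].COC(=O)O[C:4]1=[CH:5]CCCC1>>COC(=O)O[C@@:4]12CCCC[C@@H:5]1[N:1](C)[N:7]=[N:6]2`. There N1-C5 and N6-C4 form. On both paths, C4-C5 drops to a single bond and N1-N7 drops to a single bond. Each product holds a new five-membered ring of N1, N7, N6, C4 and C5, fused to the six-membered ring. The methyl-bearing N1 is bonded to the oxygen-bearing C4 in one product and to C5 in the other.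

From the structures one would expect the oxygen on C4 to push electron density onto C5, which would make C5 the nucleophilic carbon and leave partial positive character on C4. The forecaster reasoned that N1 would be the nucleophilic end of the azide and that N6 would be its electrophilic end. The forecaster argued that bonding C5 to N6 and C4 to N1 would join each nucleophilic end to an electrophilic partner. It thought that the rival orientation would pair like with like. The forecaster expected that the substituted-nitrogen path would have the lower barrier.

The level is ωB97M-V/def2-TZVP//B3LYP-D3(BJ)/def2-SVP in the gas phase, the energies are given in electronic energy and a barrier is counted from the separated molecules, unless something else is named. On the two barriers, the blind forecast that the methoxycarbonyloxy-bearing carbon at substituted nitrogen path would have the lower barrier does not hold: the barrier in electronic energy above the separated molecules at ωB97M-V/def2-TZVP//B3LYP-D3(BJ)/def2-SVP in the gas phase on the methoxycarbonyloxy-bearing carbon at substituted nitrogen path, 21.0 kcal/mol, and that on the methoxycarbonyloxy-bearing carbon at terminal nitrogen path, 21.6 kcal/mol, are about the same.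

Each path can now be followed to its saddle point, where the reacting atoms form a ring of five atoms. By bond order is meant the Wiberg bond order in the IAO basis, at B3LYP-D3(BJ)/def2-SVP. The substituted-nitrogen path comes up for reading here, with its two forming bonds. N1-C4 at the transition state of the methoxycarbonyloxy-bearing carbon at substituted nitrogen path, 2.17 Å, is longer than N6-C5, 2.10 Å. In terms of bond order, N1-C4 has made 30% of its change in bond order at the transition state of the methoxycarbonyloxy-bearing carbon at substituted nitrogen path, and N6-C5 has made 39% of its change in bond order.

The terminal-nitrogen path has N1-C5 and N6-C4 as its forming bonds. N1-C5 at the transition state of the methoxycarbonyloxy-bearing carbon at terminal nitrogen path, 2.14 Å, and N6-C4, 2.13 Å, are about the same. N1-C5 has made 36% of its change in bond order at the transition state of the methoxycarbonyloxy-bearing carbon at terminal nitrogen path, and N6-C4 has made 35% of its change in bond order. At the transition state of the methoxycarbonyloxy-bearing carbon at terminal nitrogen path, N1-C5 and N6-C4 are about equally far along. The transition state is early in both paths.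

Now the gap between the two saddle points. The barrier in electronic energy above the separated molecules at ωB97M-V/def2-TZVP//B3LYP-D3(BJ)/def2-SVP in the gas phase of the methoxycarbonyloxy-bearing carbon at terminal nitrogen path and that of the methoxycarbonyloxy-bearing carbon at substituted nitrogen path lie 0.6 kcal/mol apart, which counts as about the same. The methoxycarbonyloxy-bearing carbon at substituted nitrogen path and the methoxycarbonyloxy-bearing carbon at terminal nitrogen path lie too close to name a winner.

The two fused products come next. The reaction energy in electronic energy between the separate, relaxed molecules of the two sides at ωB97M-V/def2-TZVP//B3LYP-D3(BJ)/def2-SVP in the gas phase on the methoxycarbonyloxy-bearing carbon at terminal nitrogen path, -33.7 kcal/mol, is higher than that on the methoxycarbonyloxy-bearing carbon at substituted nitrogen path, -35.1 kcal/mol.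

The level used for the geometries offers a second look at both saddle points. Next comes a barrier of 13.9 kcal/mol in electronic energy above the separated molecules at B3LYP-D3(BJ)/def2-SVP in the gas phase on the methoxycarbonyloxy-bearing carbon at substituted nitrogen path. Beside it stands a barrier of 14.9 kcal/mol in electronic energy above the separated molecules at B3LYP-D3(BJ)/def2-SVP in the gas phase on the methoxycarbonyloxy-bearing carbon at terminal nitrogen path.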